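Look at this reaction with me, and start by reading off what sits on the labelled atoms: `COC(=O)O[C:9]1=[C:1](C(F)(F)F)[CH2:5][S:7](=O)(=O)[CH2:8]1>>COC(=O)O[C:9]([C:1](C(F)(F)F)=[CH2:5])=[CH2:8].O=[S:7]=O`. What do you see on C1? A trifluoromethyl group, and C1 carries it on both sides of the arrow. What sits on C9? An oxygen, and through that oxygen a methyl carbonate group, with its carbonyl and its methoxy end. C1 and C9 share the one carbon-carbon double bond of the reactant, `COC(=O)O[C:9]1=[C:1](C(F)(F)F)[CH2:5][S:7](=O)(=O)[CH2:8]1`. C5 and C8 are plain methylene carbons, each with two hydrogens, and each is bonded to S7. And S7 itself? It bears two oxygens, doubly bonded as drawn, and it stands between the two methylene carbons. Walk round the ring and you count five atoms: C9, C1, C5, S7, C8. The two sides of that ring differ: C5 stands next to the carbon with the trifluoromethyl group, C8 next to the carbon with the carbonate oxygen.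

The step drawn here, read from left to right, is a cheletropic loss of sulfur dioxide from a 3-sulfolene to a diene.

Now take the step bond by bond. What has to go? C5-S7 breaks, and C8-S7 breaks. Those are the two bonds lost, and no bond forms between atoms that were apart. S7 leaves the ring with its two oxygens as sulfur dioxide, `O=S=O`. What becomes of the four carbons that remain? They stay joined in a chain, C5, C1, C9, C8. C5-C1 rises to a double bond. C9-C8 rises to a double bond. C1-C9 drops to a single bond. That chain is the diene, `[CH2:8]=[C:9](OC(=O)OC)[C:1](=[CH2:5])C(F)(F)F`. Both substituents stay on their carbons: the trifluoromethyl group on C1, the carbonate oxygen on C9. C5 and C8 are now the two methylene ends, each still with its two hydrogens. The calculation followed the path from the saddle point down to both ends. How far along that path does the saddle point lie, and where does this step stand among its like?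

At B3LYP-D3(BJ)/def2-SVP in the gas phase: electronic energies, counted from the minimum at the reactant end of the path; a bond's progress is the share made of its change in Wiberg bond order between the path's two ends. The barrier comes to 19.6 kcal/mol, the reaction energy to -2.1 kcal/mol. At the saddle point C5-S7 measures 2.40 Å (bond order 0.30) and C8-S7 measures 2.22 Å (bond order 0.40). At the saddle point the two breaking bonds have come 54% of their way on the mean; its class, 408 steps computed alike, has a median of 54%, with eight of ten from 50% to 58%: this step lies inside that span. These steps split at their median reaction energy, +1.1 kcal/mol: the half with the lower reaction energies has its saddle points at a median of 54%, the other half at 55%: within a point of each other: in this class the two halves do not part; this step is of the half with the lower reaction energies. Three classes, computed alike and ordered by their median reaction energies, each with that median and, behind it, the median of how far the bonds have come at its saddle points: a 1,3-dipolar cycloaddition of a nitrile sulfide to an alkene, 410 steps: -33.6 kcal/mol, 27%; a transfer of two hydrogens from an amine borane to a carbonyl group, 97 steps: -15.3 kcal/mol, 38%; this step's class, 408 steps: +1.1 kcal/mol, 54%. A next step of this step's class has 4 points to allow for around the class's median: eight of ten or more of its steps keep within that. A basis as small as def2-SVP describes oxidised sulfur poorly. On the same geometries the more reliable ωB97M-V/def2-TZVP gives this step a barrier of 33.5 kcal/mol and a reaction energy of +11.9 kcal/mol. In electronic energy the step is therefore uphill, not downhill. At ωB97M-V/def2-TZVP the median reaction energy for this step's class would be about +14 kcal/mol in place of +1.1 kcal/mol. At ωB97M-V/def2-TZVP the median reaction energy for the 1,3-dipolar cycloaddition of a nitrile sulfide to an alkene would be about -44 kcal/mol in place of -33.6 kcal/mol.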